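In the reaction `C1CC1[N+:6](=[CH2:5])[O-:9].c1coc([C:8]#[CH:4])n1>>c1coc([C:8]2=[CH:4][O:9][N:6](C3CC3)[CH2:5]2)n1`, the nitrone `[CH2:5]=[N+:6]([O-:9])C1CC1` meets the alkyne `[CH:4]#[C:8]c1ncco1`. The nitrone has a methylene end, C5, double-bonded to the cationic nitrogen N6, and N6 also holds the anionic oxygen O9 and a cyclopropyl group. The alkyne has a hydrogen on its terminal carbon C4, and its inner carbon C8 bears an oxazole ring. Two bonds form, C5-C8 and O9-C4, so a ring of five atoms closes from C5, N6, O9, C4 and C8. The second member is `[CH2:5]=[N+:6]([O-:9])C(C)(C)C` with the same alkyne: a tert-butyl group takes the place of the cyclopropyl group on N6. That change sits on an atom that gains no new bond, one position from C5 and from O9, the two nitrone atoms that each gain one.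

From the structures alone, the forecaster reasoned that the three methyl groups of the tert-butyl group would stand close to the oxazole ring as the alkyne approached C5. It expected nitrogen to resist pyramidalizing in that member. The cyclopropyl group was thought to take up less room near N6. Its bent bonds might also interact with the pi system of the nitrone. The forecaster concluded that the cyclopropyl member would have the lower barrier and that the gap would stem mainly from the freer space around the forming C5-C8 bond.

Unless the sentence names something else, read every energy as electronic energy at ωB97M-V/def2-TZVP on geometries from B3LYP-D3(BJ)/def2-SVP in the gas phase and every barrier as measured from the separated molecules. The blind forecast that the cyclopropyl member would have the lower barrier does not hold: the barrier in electronic energy above the separated molecules at ωB97M-V/def2-TZVP//B3LYP-D3(BJ)/def2-SVP in the gas phase for the cyclopropyl member, 10.4 kcal/mol, is higher than that for the tert-butyl member, 7.4 kcal/mol. As for the size of the difference, the blind forecast of 2.0 kcal/mol for the gap by which the cyclopropyl member would lie below the other, both barriers taken in electronic energy above the separated molecules at ωB97M-V/def2-TZVP//B3LYP-D3(BJ)/def2-SVP in the gas phase, came out 5.0 kcal/mol too large. Going from the tert-butyl member to the cyclopropyl member, the barrier in electronic energy above the separated molecules at ωB97M-V/def2-TZVP//B3LYP-D3(BJ)/def2-SVP in the gas phase of the cyclopropyl member lies 3.0 kcal/mol above that of the tert-butyl member.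

What do the two transition states look like? The bond orders are of Wiberg's kind, in the IAO basis and the charges are IAO charges, at B3LYP-D3(BJ)/def2-SVP. The varied group stands next to C5. The bond to ask about next is C5-C8. For this bond, C5-C8 at the transition state of the tert-butyl member, 2.20 Å, is shorter than that bond at the transition state of the cyclopropyl member, 2.24 Å. Beside it stands the bond from the oxygen end: the cyclopropyl saddle point shows C5-C8 at 2.24 Å and O9-C4 at 2.06 Å at the transition state of the cyclopropyl member, and the tert-butyl saddle point shows C5-C8 at 2.20 Å and O9-C4 at 2.06 Å at the transition state of the tert-butyl member. How evenly do the two bonds change in each member? At the transition state of the cyclopropyl member, C5-C8 and O9-C4 are about equally far along, and C5-C8 and O9-C4 are about equally far along at the transition state of the tert-butyl member. Along the path, the transition state is early in both members. For the atoms of the new ring, the two members are about the same in the O9-C4 distance, the charge on C5, the charge on O9, the charge on C8 and the charge on C4, all at the transition state.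

The step ends at `C1=C(c2ncco2)CN(C2CC2)O1` for the cyclopropyl member and at `CC(C)(C)N1CC(c2ncco2)=CO1` for the tert-butyl member, and the reaction energy in electronic energy between the separate, relaxed molecules of the two sides at ωB97M-V/def2-TZVP//B3LYP-D3(BJ)/def2-SVP in the gas phase for the cyclopropyl member, -57.5 kcal/mol, is lower than that for the tert-butyl member, -56.4 kcal/mol. A second pair of barriers closes the comparison: the barrier in electronic energy above the separated molecules at B3LYP-D3(BJ)/def2-SVP in the gas phase for the cyclopropyl member, 6.5 kcal/mol, is higher than that for the tert-butyl member, 2.8 kcal/mol.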